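In the reactant `C[SiH:4](C)[CH2:1][C:9](c1ccc(C(F)F)cc1)=[O:6]`, the carbonyl carbon C9 carries three partners: O6 through a double bond, the methylene carbon C1, and a benzene ring. That ring bears a difluoromethyl group para to C9. C1 holds two hydrogens beside its bonds to C9 and to the silicon atom Si4, and Si4 carries two methyl groups and one hydrogen. The product `C[SiH:4](C)[O:6][C:9](c1ccc(C(F)F)cc1)=[CH2:1]` is a silyl enol ether, in which O6 stands between C9 and Si4 and C1 is a methylene end double-bonded to C9. The step drawn here, read from left to right, is a 1,3-shift of a silyl group from carbon to oxygen. On the product side, Si4-O6 is the new bond, and Si4-C1 is gone. C1-C9, a single bond in the ketone, rises to a double bond, and C9-O6 drops to a single bond. The four reacting atoms form an open chain in the reactant, with Si4 on C1, C1 on C9 and C9 on O6. O6 has one neighbour in the ketone and two in the enol ether. C1 has four neighbours on the left side of the drawing and three on the right. Si4 is bonded to three carbons and one hydrogen in the reactant, and to two carbons, one oxygen and one hydrogen in the product. Neither side of the drawing shows a formal charge.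

All energies are electronic energies in the gas phase; the geometries come from B3LYP-D3(BJ)/def2-SVP and stay the same at both levels; a reaction energy is the difference between the reactant and the product, each at its lowest located minimum. This step's reaction energy reads -8.5 kcal/mol at B3LYP/def2-SVP and -6.4 kcal/mol at B3LYP-D3(BJ)/def2-SVP: the reaction energy shifts by +2.1 kcal/mol. For this class (203 counted steps), the median shift is +1.4 kcal/mol and eight of ten fall between +0.2 kcal/mol and +2.8 kcal/mol; among those counted, this step lies inside that span. For a further step in this class, its reaction energy at B3LYP/def2-SVP plus 1.4 kcal/mol stands for the one at B3LYP-D3(BJ)/def2-SVP, with a margin of 1.4 kcal/mol, that span's farthest reach from its median; it is the shift's spread that the margin measures: how near either level comes to the true value is another matter. This step by the rule: -8.5 kcal/mol plus 1.4 kcal/mol comes to -7.1 kcal/mol, against -6.4 kcal/mol at B3LYP-D3(BJ)/def2-SVP; 0.7 kcal/mol apart, inside the margin.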